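What is actually on the page? `CC/[CH:9]=[CH:4]/[C:3](C)=[CH2:5].O=[N+]([O-])[CH:6]=[CH2:8]>>CC[C@H:9]1[CH:4]=[C:3](C)[CH2:5][C@@H:6]([N+](=O)[O-])[CH2:8]1` C9 carries an ethyl group, C3 carries a methyl group, and C6 carries the nitro group, while C5 and C8 are methylene ends. C3 stands next to C5, and C4 stands next to C9. Two bonds must form: C5-C6 and C9-C8. C3-C4 rises to a double bond. C5-C3, C4-C9 and C6-C8 each drop to a single bond. The product as drawn holds a ring of six carbons, with the methyl-bearing C3 in its one remaining double bond.

The step drawn here, read from left to right, is a Diels-Alder reaction.

What has to be known before any barrier can be trusted as a description of this step? First, where the structures came from. The saddle point and the minima on both sides were optimised at B3LYP-D3(BJ)/def2-SVP in gas phase, and every other level here is a single point on those geometries. At the saddle point the reacting atoms form a ring of six atoms, and this is the endo saddle point, with nitro as the reference group. Second, how high that saddle point lies, and how much the figure depends on the level that reports it.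

One convention comes ahead of the energies: unless the sentence names something else, read every energy as electronic energy at B3LYP-D3(BJ)/def2-SVP in the gas phase and every barrier as measured from the separated molecules.

How high, then? The calculation finds a 7.0 kcal/mol barrier above the separated molecules, in electronic energy at B3LYP-D3(BJ)/def2-SVP in the gas phase. What comes out when the basis set is exchanged and the rest of the level's name is kept? On those geometries, that level yields a 6.8 kcal/mol barrier above the separated molecules, in electronic energy at B3LYP-D3(BJ)/6-31G(d)//B3LYP-D3(BJ)/def2-SVP in the gas phase. And with both parts of the name exchanged? The remaining level brings a 9.3 kcal/mol barrier above the separated molecules, in electronic energy at PBE0-D3(BJ)/def2-TZVP//B3LYP-D3(BJ)/def2-SVP in the gas phase.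

Now the other end of the step: what energy separates the two sides? The geometry's own level yields a reaction energy that comes to -49.6 kcal/mol between the separate, relaxed molecules of the two sides, in electronic energy at B3LYP-D3(BJ)/def2-SVP in the gas phase. On the same geometries, the level with the other basis set returns a reaction energy that comes to -49.6 kcal/mol between the separate, relaxed molecules of the two sides, in electronic energy at B3LYP-D3(BJ)/6-31G(d)//B3LYP-D3(BJ)/def2-SVP in the gas phase. The remaining level brings a reaction energy that comes to -53.5 kcal/mol between the separate, relaxed molecules of the two sides, in electronic energy at PBE0-D3(BJ)/def2-TZVP//B3LYP-D3(BJ)/def2-SVP in the gas phase.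

How far does each barrier stand from the one at the geometry's own level? Going from B3LYP-D3(BJ)/def2-SVP to B3LYP-D3(BJ)/6-31G(d)//B3LYP-D3(BJ)/def2-SVP, in electronic energy in the gas phase, moves the barrier, counted from the separated molecules, by 0.2 kcal/mol: the two values count as about the same. For the remaining level, going from B3LYP-D3(BJ)/def2-SVP to PBE0-D3(BJ)/def2-TZVP//B3LYP-D3(BJ)/def2-SVP, in electronic energy in the gas phase, raises the barrier, counted from the separated molecules, by 2.3 kcal/mol.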